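Read off the drawing, `C[C:7]([C:1](N)=[CH2:5])=[C:9](N)N>>C[C:7]1=[C:1](N)[CH2:5][C:9]1(N)N` places one amino group on C1 and two amino groups on C9, a methyl group on C7, and nothing beyond hydrogen on C5, a methylene end. The class of this step gathers steps that start from one molecule, drawn from a public data set and recomputed alike, in each of which, as here, a carbon-carbon bond forms, a carbon-carbon single bond becomes a double bond and two carbon-carbon double bonds become single bonds. Membership goes by the changing bonds and by which of them share an atom, not by what else the molecule bears; the largest member has 10 non-hydrogen atoms.

The reactant is an open-chain diene whose four chain carbons run in the order C5, C1, C7, C9: C5 is double-bonded to C1, C1 is single-bonded to C7, and C7 is double-bonded to C9. All four chain carbons are reacting atoms, so each group named above stands directly on a reacting atom. The two ends of the chain are the atoms that must join. C9-C5 forms, and it is the one new sigma bond of the step; it links the methylene end to the carbon that bears two nitrogens. C9-C7 drops to a single bond. C1-C5 drops to a single bond. C7-C1 rises to a double bond. The product is a cyclobutene, a ring of four carbon atoms, in which C7 and C1 share the ring double bond and keep one substituent each, while C9 is now a saturated ring carbon bearing its two amino groups and C5 a ring methylene.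

Geometries from B3LYP-D3(BJ)/def2-SVP; on them electronic energies in the gas phase, barriers from the minimum at the reactant end of the path. From M06-2X/def2-TZVP to ωB97M-V/def2-TZVP this step's barrier goes from 42.1 kcal/mol to 40.4 kcal/mol: by -1.7 kcal/mol. For that change the class's median is -1.5 kcal/mol over 388 steps computed alike; eight of ten lie between -1.9 kcal/mol and -1.1 kcal/mol; this step lies inside that span. For a next step computed alike expect the barrier at ωB97M-V/def2-TZVP within 0.4 kcal/mol of its barrier at M06-2X/def2-TZVP plus the class's median: of the steps counted, eight of ten or more bear that out. If nothing is added, this step's barrier at M06-2X/def2-TZVP is 1.7 kcal/mol off the one at ωB97M-V/def2-TZVP; once the median is added the distance is 0.2 kcal/mol (the sum: 40.6 kcal/mol): within the allowance. This step is itself among the 388 steps counted.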